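Student: Both routes start from one structure and end at one product, so what sets the two paths apart?

Tutor: Begin with what they share. Each path starts from `C#[C:2][CH:3](N)[C-:5]=[NH2+:8]` and ends at `C#C/C(N)=C/N`. In the starting structure C3 carries an amino group, a hydrogen atom and the ethynyl group, and its neighbour C5 bears a formal negative charge next to the positively charged N8. In the product C5 has one substituent that it lacked at the start, and both formal charges are gone. In both paths C3-C5 rises to a double bond and N8-C5 drops to a single bond as drawn. In both, some group leaves C3 and arrives at C5, and three of the named atoms form a ring at the saddle point.

The fork lies in which group travels. Path 2 moves the ethynyl carbon C2, written `C#[C:2][CH:3](N)[C-:5]=[NH2+:8]>>C#[C:2]/[C:5]([NH2:8])=[CH:3]/N`. There C5-C2 forms and C3-C2 breaks. Path 1 moves the hydrogen atom H3, written `C#C[CH:3](N)[C-:5]=[NH2+:8]>>C#C/[C:3](N)=[CH:5]/[NH2:8]`. There C5-H3 forms and C3-H3 breaks. Three things are open. How far along is each saddle point? How evenly do the bonds change? How high is each barrier?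

A word on terms: by bond order is meant the Wiberg bond order in the IAO basis, by charge the IAO charge, at B3LYP-D3(BJ)/def2-SVP. Take path 2 to its saddle point. In the calculation, the two forming and breaking bonds have made 45% of their change in bond order on average at the transition state of path 2. Which of its two bonds has come further? Here at the transition state of path 2, C5-C2 is further along than C3-C2. The optimised saddle point also shows a synchronicity of 0.73 at the transition state of path 2.

Now path 1, where the two forming and breaking bonds have made 47% of their change in bond order on average at the transition state of path 1. Its bond changes come with a synchronicity of 0.92 at the transition state of path 1. As for the place of each saddle point, the transition state is central in both paths.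

Next the energies, and a convention for them: what follows is electronic energy at ωB97M-V/def2-TZVP on geometries from B3LYP-D3(BJ)/def2-SVP in the gas phase wherever nothing else is named, with each barrier counted from the minimum at the reactant end of the path. Reactant and product are shared, and computed, the reaction energy in electronic energy between the minima at the two ends of the path at ωB97M-V/def2-TZVP//B3LYP-D3(BJ)/def2-SVP in the gas phase on path 1, -37.0 kcal/mol, and that on path 2, -37.0 kcal/mol, are about the same. For the barriers the calculation finds that going from path 1 to path 2 raises the barrier in electronic energy above the minimum at the reactant end of the path at ωB97M-V/def2-TZVP//B3LYP-D3(BJ)/def2-SVP in the gas phase by 5.3 kcal/mol, from 24.9 kcal/mol to 30.2 kcal/mol. On that count path 1 is favoured over path 2, of the paths computed.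

What then distinguishes the two saddle points? On the evenness of the bond changes, the synchronicity at the transition state of path 1, 0.92, is larger than that at the transition state of path 2, 0.73. On the overall progress, the mean share of their change in bond order that the two forming and breaking bonds have made at the transition state of path 1, 47%, and that at the transition state of path 2, 45%, are about the same. The migrating atom itself carries 0.21 e on H3 at the transition state of path 1, while the other migrating atom has -0.04 e on C2 at the transition state of path 2. At the carbon that is left, the charge on C3 at the transition state of path 1, 0.05 e, is more positive than that at the transition state of path 2, 0.02 e. At the carbon that receives the group, the charge on C5 at the transition state of path 1, -0.22 e, is more negative than that at the transition state of path 2, -0.11 e. Does the charge on the receiving carbon go along with the barrier here?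

In this pair the lower barrier in electronic energy above the minimum at the reactant end of the path at ωB97M-V/def2-TZVP//B3LYP-D3(BJ)/def2-SVP in the gas phase goes with the more negative charge on C5 at the transition state.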